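`CC[S@:2](=O)C(OC)OC.C[C:9](=[O:6])[O:5][OH:8]`

The bonds to make are S2-O8 and H8-O6, the bonds to break are O8-H8 and O8-O5, and I read them off `CC[S@:2](=O)C(OC)OC.C[C:9](=[O:6])[O:5][OH:8]>>CC[S@:2](=O)(C(OC)OC)=[O:8].C[C:9]([OH:6])=[O:5]`.

As drawn, from left to right, this step is an oxidation of a sulfoxide to a sulfone by a peracid.

I walk through the atoms. S2 carries an ethyl group, a dimethoxymethyl group and one oxygen. O8 holds H8 and is joined to O5. O5 is joined to C9, and C9 carries O6 as its carbonyl oxygen. So O8 has to end up on S2, and H8 has to end up on O6. On the acid side, C9-O6 drops to a single bond. O5-C9 rises to a double bond.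

Now I need energies. How high is the barrier for this exchange? How far does that number differ from one level to another? I leave both questions open and fix the ground. The saddle point and the minima on both sides were optimised at B3LYP-D3(BJ)/def2-SVP. Every other level is a single point on those geometries.

Unless something else is named, an energy here is an electronic energy at B3LYP-D3(BJ)/def2-SVP in the gas phase, and a barrier is counted from the separated molecules.

I begin where the geometries came from. The calculation gives a barrier of 4.0 kcal/mol in electronic energy above the separated molecules at B3LYP-D3(BJ)/def2-SVP in the gas phase. For the two sides of the step, I note a reaction energy in electronic energy between the separate, relaxed molecules of the two sides at B3LYP-D3(BJ)/def2-SVP in the gas phase that comes to -53.7 kcal/mol.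

Which level comes next? I take ωB97X-D/def2-SVP, which shares its basis set with the level of the geometries. Its single point comes to a barrier of 15.4 kcal/mol in electronic energy above the separated molecules at ωB97X-D/def2-SVP//B3LYP-D3(BJ)/def2-SVP in the gas phase. Across the whole step I write down a reaction energy in electronic energy between the separate, relaxed molecules of the two sides at ωB97X-D/def2-SVP//B3LYP-D3(BJ)/def2-SVP in the gas phase that comes to -57.1 kcal/mol. In electronic energy in the gas phase, the change from B3LYP-D3(BJ)/def2-SVP to ωB97X-D/def2-SVP//B3LYP-D3(BJ)/def2-SVP raises the barrier, counted from the separated molecules, by 11.4 kcal/mol.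

Two levels remain, and they share one basis set. I go to PBE0-D3(BJ)/def2-TZVP now. Its single point yields a barrier of 10.8 kcal/mol in electronic energy above the separated molecules at PBE0-D3(BJ)/def2-TZVP//B3LYP-D3(BJ)/def2-SVP in the gas phase. For the whole step I have a reaction energy in electronic energy between the separate, relaxed molecules of the two sides at PBE0-D3(BJ)/def2-TZVP//B3LYP-D3(BJ)/def2-SVP in the gas phase that comes to -69.9 kcal/mol. In electronic energy in the gas phase, the change from B3LYP-D3(BJ)/def2-SVP to PBE0-D3(BJ)/def2-TZVP//B3LYP-D3(BJ)/def2-SVP raises the barrier, counted from the separated molecules, by 6.8 kcal/mol.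

What does the last one, M06-2X/def2-TZVP, give on the same structures? I find a barrier of 21.3 kcal/mol in electronic energy above the separated molecules at M06-2X/def2-TZVP//B3LYP-D3(BJ)/def2-SVP in the gas phase. The two sides of the step stand apart by a reaction energy in electronic energy between the separate, relaxed molecules of the two sides at M06-2X/def2-TZVP//B3LYP-D3(BJ)/def2-SVP in the gas phase that comes to -68.2 kcal/mol. In electronic energy in the gas phase, the change from B3LYP-D3(BJ)/def2-SVP to M06-2X/def2-TZVP//B3LYP-D3(BJ)/def2-SVP raises the barrier, counted from the separated molecules, by 17.3 kcal/mol. Outside that comparison, ωB97M-V/def2-TZVP, which benchmarks usually find more accurate, gives this step a barrier of 18.7 kcal/mol on the same geometries.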